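The bonds to make and to break can be read from the labelled atoms of this drawing: `O=[C:9]=[CH:1]/[CH:8]=[C:4](/c1ccc(Cl)cc1)[CH:3]=[CH2:5]>>O=[C:9]1[CH2:5][CH:3]=[C:4](c2ccc(Cl)cc2)[CH:8]=[CH:1]1`. The step drawn here, read from left to right, is a six-electron ring closure of a dienylketene to a cyclohexa-2,4-dienone.

The reactant is an open chain of six carbons, with a ketene at one end and a vinyl group at the other. At the ketene end, C9 carries the oxygen by a double bond, is double-bonded to C1 as well, and bears no hydrogen. C1 bears one hydrogen and is joined by a single bond to C8. C8 bears one hydrogen and is double-bonded to C4. C4 bears no hydrogen; it carries the para-chlorophenyl group and is joined by a single bond to C3. C3 bears one hydrogen and is double-bonded to C5, the methylene end of the chain. Across the C8-C4 double bond, as drawn, C1 and C3 stand on the same side, and the para-chlorophenyl group stands opposite C1.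

One new bond has to be made: C9-C5 forms, between the ketene carbon and the methylene end of the chain. No bond has to break outright. The other five bonds of the chain change their order. C9-C1 drops to a single bond, C8-C4 drops to a single bond, and C3-C5 drops to a single bond. C1-C8 rises to a double bond, and C4-C3 rises to a double bond. No hydrogen changes its carbon, and the para-chlorophenyl group takes part in no bond change.

What is new in the product is a six-membered carbon ring: C9 is now a ring ketone carbon joined to C1 and C5, and C5 is a ring methylene.

Counted from the minimum at the reactant end of the path; in this class one molecule passes through the saddle point; all at B3LYP-D3(BJ)/def2-SVP, geometries and harmonic frequencies too, as an ideal gas at 298.15 K and 1 atm. From electronic to Gibbs free energy a barrier adds three changes: zero-point energy, thermal enthalpy, and entropy times minus the temperature. This reaction's barrier: 6.8 kcal/mol in electronic energy, 7.9 kcal/mol in free energy; the correction is +1.1 kcal/mol. One molecule keeps its translation and nearly all its rotation: the entropy term alone comes to +1.9 kcal/mol. 53 reactions counted for the class: a median correction of +1.0 kcal/mol, four in five between +0.6 kcal/mol and +1.2 kcal/mol; here it lies inside that range. A margin of 0.4 kcal/mol around the electronic barrier plus 1.0 kcal/mol took in at least four in five of these reactions: keep it for a further reaction. Here: 7.8 kcal/mol by the sum, 7.9 kcal/mol by the calculation: 0.1 kcal/mol apart, inside the margin.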